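`COC(=O)[C:1]1=[C:4](c2ccccc2F)[N:10](C)[C:9](=[O:8])[C:5]1=[O:3]>>COC(=O)[C:1](/[C:4](c1ccccc1F)=[N:10]/C)=[C:5]=[O:3].[C-:9]#[O+:8]`

`COC(=O)[C:1]1=[C:4](c2ncco2)[N:10](C)[C:9](=[O:8])[C:5]1=[O:3]>>COC(=O)[C:1](/[C:4](c1ncco1)=[N:10]/C)=[C:5]=[O:3].[C-:9]#[O+:8]`

As drawn, from left to right, either reaction is a loss of carbon monoxide from a pyrrole-2,3-dione to an imidoylketene.

The single change between the two structures is the group on C4. In the 2-fluorophenyl member that group is a phenyl ring bearing fluorine on the carbon adjacent to the point of attachment; in the oxazol-2-yl member it is an oxazole ring attached through the carbon that stands between its nitrogen and its oxygen. Every other atom is common to the two reactants. Each reactant is built on a five-membered ring of four carbons and one nitrogen. Going round that ring, N10 carries a methyl group and is bonded to C9, which bears the carbonyl oxygen O8; C9 is bonded to C5, which bears the carbonyl oxygen O3; C5 is bonded to C1, which carries the methyl ester group; and C1 is double-bonded to C4, which is bonded to N10. In both members two bonds break, N10-C9 and C9-C5, and these release C9 with O8 as carbon monoxide. No bond forms between atoms that were apart in the reactant. N10-C4 rises to a double bond, C5-C1 rises to a double bond, C9-O8 rises to a triple bond, and C1-C4 drops to a single bond. The changed group stands directly on C4, an atom whose bonds to N10 and C1 both change, and its own bond to C4 is drawn single on both sides. The products are carbon monoxide and an open-chain imidoylketene, in which C1 carries the ester group and the ketene unit of C5 and O3, and C4 carries the changed group.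

Gaps of 1.0 kcal/mol or less are left uncalled; the numbers compared are electronic energies at B3LYP-D3(BJ)/def2-SVP; both media use one set of geometries, optimised in the gas phase; for either member a barrier is the height above the reactant at its lowest located minimum. The 2-fluorophenyl member's barrier stands at 45.4 kcal/mol and the oxazol-2-yl member's at 44.2 kcal/mol in the gas phase: the oxazol-2-yl member has the lower barrier, by 1.2 kcal/mol. In a conductor-like polarizable continuum model of acetonitrile, the 2-fluorophenyl member has a barrier of 51.5 kcal/mol and the oxazol-2-yl member one of 49.1 kcal/mol; the gap is 2.4 kcal/mol, and the lower barrier is the oxazol-2-yl member's. From the gas phase to the conductor-like model of acetonitrile the 2-fluorophenyl member's barrier moves by +6.1 kcal/mol and the oxazol-2-yl member's by +4.9 kcal/mol; the gap between the two, counted as the oxazol-2-yl member's barrier less the 2-fluorophenyl member's, changes from -1.2 kcal/mol to -2.4 kcal/mol, by 1.2 kcal/mol. For the 218 pairs counted in this class, which 155 reactions make up, a single barrier moves by a median of 5.0 kcal/mol, the gap of a pair by a median of 0.6 kcal/mol, signs left aside; eight of ten gaps stay within 1.5 kcal/mol; of the 152 pairs whose gap is called in the gas phase, the order in the conductor-like model of acetonitrile is the same in 138, the reverse in none and too close to call in 14; this pair is among those counted. When a further pair of the class is taken up, take the gap in the gas phase as the estimate of the gap in the conductor-like model of acetonitrile, usually to within 1.5 kcal/mol; a barrier by itself moves by 5.0 kcal/mol in the median, at least twice as far as a gap (0.6 kcal/mol); these numbers are on the change of medium alone, not on how true the continuum model is. With 1.2 kcal/mol, the move of this pair's gap lies within the allowance of 1.5 kcal/mol; the pair's order holds: the oxazol-2-yl member has the lower barrier in the gas phase and in the conductor-like model of acetonitrile.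

How often such an estimate holds was counted on some computed cases of the class; for further cases it may hold less often.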